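I start with what is drawn. The first molecule is `Cl[C:4]#[N+:3][O-:9]`. C4 carries a chlorine and is triply bonded to N3. N3 has the formal positive charge, O9 the negative one. The second molecule is `CS[CH:6]=[CH2:8]`. C6 carries the methylthio group and one hydrogen. C8 is a plain methylene end.

Now the product, `CS[C@H:6]1[O:9][N:3]=[C:4](Cl)[CH2:8]1`. I trace the ring: C6, O9, N3, C4, C8, back to C6. Five atoms. The chlorine is still on C4, the methylthio group still on C6.

Which bonds must change? C4-C8 forms. O9-C6 forms. C4-N3 drops to a double bond. C8-C6 drops to a single bond. That is the whole step as drawn. At the saddle point the reacting atoms form a ring of five atoms.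

The saddle point and the minima on both sides were optimised at B3LYP-D3(BJ)/def2-SVP in the gas phase. The other levels are single points on those structures.

I fix my convention before any energy: unless something else is named, an energy here is an electronic energy at B3LYP-D3(BJ)/def2-SVP in the gas phase, and a barrier is counted from the separated molecules.

How high is the barrier at the level of the optimisation? How high is it at each of the other levels? I take them one by one.

I begin where the structures were optimised, and the calculation finds a barrier in electronic energy above the separated molecules at B3LYP-D3(BJ)/def2-SVP in the gas phase that comes to 0.8 kcal/mol. Next come the single points, which yield a barrier in electronic energy above the separated molecules at B3LYP/def2-SVP//B3LYP-D3(BJ)/def2-SVP in the gas phase that comes to 6.7 kcal/mol. Then the last entry, where the single points give a barrier in electronic energy above the separated molecules at B3LYP/6-31G(d)//B3LYP-D3(BJ)/def2-SVP in the gas phase that comes to 4.6 kcal/mol.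

What about the energy of the reaction itself? I keep the same order. To begin, there is a reaction energy of -54.7 kcal/mol in electronic energy between the separate, relaxed molecules of the two sides at B3LYP-D3(BJ)/def2-SVP in the gas phase. Next comes a reaction energy of -49.0 kcal/mol in electronic energy between the separate, relaxed molecules of the two sides at B3LYP/def2-SVP//B3LYP-D3(BJ)/def2-SVP in the gas phase. Then comes a reaction energy of -55.2 kcal/mol in electronic energy between the separate, relaxed molecules of the two sides at B3LYP/6-31G(d)//B3LYP-D3(BJ)/def2-SVP in the gas phase.

Now the shifts, in that order. At B3LYP-D3(BJ)/def2-SVP, in electronic energy, the D3(BJ) dispersion term lowers the barrier, counted from the separated molecules, by 5.9 kcal/mol. Going from B3LYP-D3(BJ)/def2-SVP to B3LYP/6-31G(d)//B3LYP-D3(BJ)/def2-SVP, in electronic energy in the gas phase, raises the barrier, counted from the separated molecules, by 3.8 kcal/mol.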